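The nitrile imine `C[N-:2][N+:8]#[C:1]C(=O)OC` has three atoms in its reacting chain. C1 carries the methyl ester group and stands in a triple bond to N8, which bears the formal positive charge; N2, bonded to N8, bears the formal negative charge and a methyl group. The partner `[O:5]=[C:6]1CCC1` has its carbonyl carbon C6 in a four-membered ring of carbon atoms, with O5 as the carbonyl oxygen and two ring methylene groups flanking C6. The reaction is drawn as `COC(=O)[C:1]#[N+:8][N-:2]C.C1C[C:6](=[O:5])C1>>COC(=O)[C:1]1=[N:8][N:2](C)[C:6]2(CCC2)[O:5]1`. The step drawn here, read from left to right, is a 1,3-dipolar cycloaddition of a nitrile imine to a carbonyl group. Two bonds form, C1-O5 and N2-C6, and a ring of five atoms closes through C1, N8, N2, C6 and O5. O5-C6 drops to a single bond, and C1-N8, drawn triple on the left, is drawn double on the right. C6 ends as the atom shared by the new ring and the four-membered ring.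

How high does the saddle point between these structures stand? From which starting point is that height counted, the separated molecules or the complex that they form? How far does the number move when other levels are applied to the same geometries, and when a continuum solvent is added? And what energy lies between the two ends of the path?

To begin with one convention, unless something else is named, an energy here is an electronic energy at ωB97M-V/def2-TZVP on geometries from B3LYP-D3(BJ)/def2-SVP in the gas phase, and a barrier is counted from the separated molecules. The calculation gives the step a 10.1 kcal/mol barrier in electronic energy above the separated molecules at ωB97M-V/def2-TZVP//B3LYP-D3(BJ)/def2-SVP in the gas phase. The complex of the two partners offers the other starting point, and from there the same saddle point stands at a 17.8 kcal/mol barrier in electronic energy above the complex of the two partners at ωB97M-V/def2-TZVP//B3LYP-D3(BJ)/def2-SVP in the gas phase. The same comparison can be made on the energies of the optimisation itself, where counted from the complex of the two partners the barrier in electronic energy at B3LYP-D3(BJ)/def2-SVP in the gas phase is 10.1 kcal/mol higher than counted from the separated molecules. One caution: in a basis of this size each partner borrows the other's basis functions once the two are close, which lowers the complex and the transition state by a few kcal/mol against the separated molecules (basis-set superposition).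

Turning to the method behind the energy, with the saddle point and the minima on both sides kept as optimised at B3LYP-D3(BJ)/def2-SVP, the barrier in electronic energy above the separated molecules in the gas phase comes to 5.9 kcal/mol at B3LYP-D3(BJ)/def2-SVP, 12.4 kcal/mol at B3LYP/6-31G(d), 8.8 kcal/mol at M06-2X/6-31G(d), 5.6 kcal/mol at PBE0-D3(BJ)/def2-SVP and 10.1 kcal/mol at ωB97M-V/def2-TZVP. Each of the other levels can also be held against the energy of the optimisation. Set against B3LYP-D3(BJ)/def2-SVP, B3LYP/6-31G(d)//B3LYP-D3(BJ)/def2-SVP raises the barrier, counted from the separated molecules, by 6.5 kcal/mol, both in electronic energy in the gas phase; set against B3LYP-D3(BJ)/def2-SVP, M06-2X/6-31G(d)//B3LYP-D3(BJ)/def2-SVP raises the barrier, counted from the separated molecules, by 2.9 kcal/mol, both in electronic energy in the gas phase. In the remaining comparison, set against B3LYP-D3(BJ)/def2-SVP, PBE0-D3(BJ)/def2-SVP//B3LYP-D3(BJ)/def2-SVP moves the barrier, counted from the separated molecules, by 0.3 kcal/mol, which counts as about the same, both in electronic energy in the gas phase.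

Continuum solvent enters last, with two solvents and two models for each. For the one solvent, going from the gas phase to a conductor-like polarizable continuum model of toluene at B3LYP-D3(BJ)/def2-SVP, in electronic energy, raises the barrier, counted from the separated molecules, by 1.6 kcal/mol, and going from the gas phase to the SMD (solvation model based on density) continuum model of toluene at B3LYP-D3(BJ)/def2-SVP, in electronic energy, raises the barrier, counted from the separated molecules, by 2.1 kcal/mol. For the other, going from the gas phase to a conductor-like polarizable continuum model of acetonitrile at B3LYP-D3(BJ)/def2-SVP, in electronic energy, raises the barrier, counted from the separated molecules, by 2.7 kcal/mol, and going from the gas phase to the SMD (solvation model based on density) continuum model of acetonitrile at B3LYP-D3(BJ)/def2-SVP, in electronic energy, raises the barrier, counted from the separated molecules, by 3.1 kcal/mol.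

The path ends at the ring `COC(=O)C1=NN(C)C2(CCC2)O1`. The step has a reaction energy in electronic energy between the minima at the two ends of the path at ωB97M-V/def2-TZVP//B3LYP-D3(BJ)/def2-SVP in the gas phase that comes to -44.8 kcal/mol. It also has a reaction energy in electronic energy between the minima at the two ends of the path at B3LYP-D3(BJ)/def2-SVP in the gas phase that comes to -38.1 kcal/mol.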